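`C[C:8](C)=[S+:1][O-:2].CO/[CH:5]=[CH:6]/C=O`

The sulfine carbon C8 carries two methyl groups and is double-bonded to S1, and S1 carries O2. The alkene has a methoxy group on C5 and a formyl group on C6. The reaction as drawn is `C[C:8](C)=[S+:1][O-:2].CO/[CH:5]=[CH:6]/C=O>>CO[C@H:5]1[O:2][S:1][C:8](C)(C)[C@@H:6]1C=O`.

As drawn, from left to right, this step is a 1,3-dipolar cycloaddition of a sulfine (a thiocarbonyl oxide) to an alkene.

C8-C6 and O2-C5 are the new bonds, and they close a five-membered ring of C5, O2, S1, C8 and C6.

The forecaster reasoned that the methoxy group would push electron density into the alkene and partly cancel the pull of the formyl group. It expected the alkene to be a weaker partner for that reason. The forecaster also expected the two methyl groups on C8 to make the forming C8-C6 bond harder to reach. For the overall energy, the forecaster reasoned that two pi systems would be traded for two sigma bonds. It expected C5, with two oxygens in the product, to gain from this. It also expected a cost from lost conjugation in the alkene and lost delocalization in the sulfine. The ring, with its weak sulfur-oxygen link and quaternary carbon, should add a further cost. The forecaster concluded that the step should run clearly downhill.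

One convention comes first: barriers are counted from the separated molecules; unless something else is named they are given in electronic energy, in the gas phase, at ωB97M-V/def2-TZVP//B3LYP-D3(BJ)/def2-SVP. On that footing the calculation has a barrier in electronic energy above the separated molecules at ωB97M-V/def2-TZVP//B3LYP-D3(BJ)/def2-SVP in the gas phase that comes to 17.8 kcal/mol. The blind forecast of 16.0 kcal/mol for the barrier in electronic energy above the separated molecules at ωB97M-V/def2-TZVP//B3LYP-D3(BJ)/def2-SVP in the gas phase came out 1.8 kcal/mol too low, which counts as a hit.

Zero-point energy is the first correction: going from electronic energy to electronic energy with zero-point energy at B3LYP-D3(BJ)/def2-SVP in the gas phase raises the barrier, counted from the separated molecules, by 1.2 kcal/mol. That leaves a barrier in electronic energy with zero-point energy above the separated molecules at ωB97M-V/def2-TZVP//B3LYP-D3(BJ)/def2-SVP in the gas phase that comes to 19.0 kcal/mol. Next, going from electronic energy to enthalpy at B3LYP-D3(BJ)/def2-SVP in the gas phase moves the barrier, counted from the separated molecules, by 0.5 kcal/mol, which counts as about the same. The corresponding figure is a barrier in enthalpy above the separated molecules at ωB97M-V/def2-TZVP//B3LYP-D3(BJ)/def2-SVP in the gas phase that comes to 18.3 kcal/mol. Free energy is the big step for a chemist reading these numbers: going from electronic energy to free energy (harmonic, 1 atm) at B3LYP-D3(BJ)/def2-SVP in the gas phase raises the barrier, counted from the separated molecules, by 14.8 kcal/mol. The calculation arrives at a barrier in free energy (harmonic, 1 atm) above the separated molecules at ωB97M-V/def2-TZVP//B3LYP-D3(BJ)/def2-SVP in the gas phase that comes to 32.7 kcal/mol.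

The treatment after Grimme gives each vibration an entropy between that of a harmonic oscillator and that of a free rotor, closer to the rotor the softer the vibration, and it keeps zero-point energy and enthalpy harmonic. With that treatment comes a barrier in free energy (low modes after Grimme, 1 atm) above the separated molecules at ωB97M-V/def2-TZVP//B3LYP-D3(BJ)/def2-SVP in the gas phase that comes to 33.0 kcal/mol. A change of standard state brings a barrier in free energy (harmonic, 1 M) above the separated molecules at ωB97M-V/def2-TZVP//B3LYP-D3(BJ)/def2-SVP in the gas phase that comes to 30.8 kcal/mol, and with both changes the calculation has a barrier in free energy (low modes after Grimme, 1 M) above the separated molecules at ωB97M-V/def2-TZVP//B3LYP-D3(BJ)/def2-SVP in the gas phase that comes to 31.1 kcal/mol.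

So far the count has started from the separated molecules. The two partners also form a complex, and the calculation has a barrier in electronic energy above the complex of the two partners at ωB97M-V/def2-TZVP//B3LYP-D3(BJ)/def2-SVP in the gas phase that comes to 25.7 kcal/mol. Counted from the complex of the two partners the barrier in electronic energy at B3LYP-D3(BJ)/def2-SVP in the gas phase is 11.6 kcal/mol higher than counted from the separated molecules. Keep basis-set superposition in mind: with a double-zeta basis, partners that sit close use each other's basis functions, so the complex and the saddle point both come out a few kcal/mol too low relative to the separated molecules. From that complex the calculation also has a barrier in free energy (low modes after Grimme, 1 atm) above the complex of the two partners at ωB97M-V/def2-TZVP//B3LYP-D3(BJ)/def2-SVP in the gas phase that comes to 27.6 kcal/mol.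

Now for where the step leads. The step delivers a reaction energy of -28.0 kcal/mol in electronic energy between the separate, relaxed molecules of the two sides at ωB97M-V/def2-TZVP//B3LYP-D3(BJ)/def2-SVP in the gas phase. The blind forecast of -27.0 kcal/mol for the reaction energy in electronic energy between the separate, relaxed molecules of the two sides at ωB97M-V/def2-TZVP//B3LYP-D3(BJ)/def2-SVP in the gas phase came out 1.0 kcal/mol too high, which counts as a hit. Its path has a reaction energy of -18.9 kcal/mol in electronic energy between the minima at the two ends of the path at ωB97M-V/def2-TZVP//B3LYP-D3(BJ)/def2-SVP in the gas phase. The same path also has a reaction energy of -21.4 kcal/mol in electronic energy between the minima at the two ends of the path at B3LYP-D3(BJ)/def2-SVP in the gas phase.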